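A: Start with the drawn reaction of the cyclopropyl member: `C/[N:2]=[CH:8]/[O:1][c:9]1ncc(C2CC2)cn1>>C[N:2]([CH:8]=[O:1])[c:9]1ncc(C2CC2)cn1`. In the reactant, O1 sits on C9, a pyrimidine carbon between the two ring nitrogens. O1 is also bound to C8, and C8 is double-bonded to N2, which carries a methyl group.

B: What has to change?

A: C9-N2 forms and C9-O1 breaks. O1-C8 rises to a double bond and C8-N2 drops to a single bond.

B: And what differs between the two reactions?

A: The other reactant, `C/[N:2]=[CH:8]/[O:1][c:9]1ncc(-c2ccccc2Cl)cn1`, has a 2-chlorophenyl group where `C/[N:2]=[CH:8]/[O:1][c:9]1ncc(C2CC2)cn1` has the cyclopropyl group. That group stands on the ring carbon across from C9, and that carbon forms and breaks no bond.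

B: What would one expect from the structures alone?

A: The forecaster reasoned that N2 would attack an electron-poor ring carbon and that negative charge would spread over the pyrimidine. It argued that the 2-chlorophenyl group should pull density out of the ring and carry that charge outward. The cyclopropyl group was thought to push density in and make C9 less electrophilic. The forecaster concluded that the 2-chlorophenyl member would have the lower barrier and guessed a size for the gap.

B: Now the energies.

A: Energies are given in electronic energy at ωB97M-V/def2-TZVP//B3LYP-D3(BJ)/def2-SVP in the gas phase and a barrier is counted from the reactant at its lowest located minimum, unless something else is named. The blind forecast that the 2-chlorophenyl member would have the lower barrier holds: the barrier in electronic energy above the reactant at its lowest located minimum at ωB97M-V/def2-TZVP//B3LYP-D3(BJ)/def2-SVP in the gas phase for the cyclopropyl member, 37.1 kcal/mol, is higher than that for the 2-chlorophenyl member, 34.7 kcal/mol. As to the size of the gap, the blind forecast of 2.0 kcal/mol for the gap by which the 2-chlorophenyl member would lie below the other, both barriers taken in electronic energy above the reactant at its lowest located minimum at ωB97M-V/def2-TZVP//B3LYP-D3(BJ)/def2-SVP in the gas phase, came out 0.4 kcal/mol too small, which counts as a hit.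

B: Put that as one step from member to member.

A: Going across the pair, the barrier in electronic energy above the reactant at its lowest located minimum at ωB97M-V/def2-TZVP//B3LYP-D3(BJ)/def2-SVP in the gas phase of the cyclopropyl member lies 2.4 kcal/mol above that of the 2-chlorophenyl member.

B: What about the transition states? I want C9-N2 and then C9-O1, the distances and how far each bond has changed.

A: The bond orders are of Wiberg's kind, in the IAO basis, at B3LYP-D3(BJ)/def2-SVP. The two members are about the same in the C9-N2 distance, the C9-O1 distance, the share of its change in bond order that C9-N2 has made and the share of its change in bond order that C9-O1 has made, all at the transition state. As for its place on the path, the transition state is central in both members.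

B: Where does the step end?

A: It ends at the product, `CN(C=O)c1ncc(C2CC2)cn1` for the cyclopropyl member, and the reaction energy in electronic energy between the reactant and the product, each at its lowest located minimum at ωB97M-V/def2-TZVP//B3LYP-D3(BJ)/def2-SVP in the gas phase for the 2-chlorophenyl member, -24.2 kcal/mol, and that for the cyclopropyl member, -23.7 kcal/mol, are about the same.

B: One more look at the two barriers, from the geometry calculation?

A: The barrier in electronic energy above the reactant at its lowest located minimum at B3LYP-D3(BJ)/def2-SVP in the gas phase for the 2-chlorophenyl member, 33.6 kcal/mol, is lower than that for the cyclopropyl member, 35.6 kcal/mol.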